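`[CoH:3]<-1(<-[C-]#[O+])(<-[P:5](C)(C)C)(<-[CH2:4]=[CH:2]1c1nn2c(nnc2s1)CCC(c1nc2c([nH]1)cccc2)=O)<-[C-]#[O+]`

The organic partner is a vinyl group on a fused pair of five-membered rings, a triazole and a thiadiazole, held side-on by cobalt Co3 through C2 and C4, and a student asks: how much energy does it take for that alkene to pick up the hydride H3? The same ring pair carries a chain that ends in a benzimidazolyl ketone. Here is the step: `[CoH:3]<-1(<-[C-]#[O+])(<-[P:5](C)(C)C)(<-[CH2:4]=[CH:2]1c1nn2c(nnc2s1)CCC(c1nc2c([nH]1)cccc2)=O)<-[C-]#[O+]>>[Co:3](<-[C-]#[O+])([C@@H:2]([CH3:4])c1nn2c(CCC(c3nc4ccccc4[nH]3)=O)nnc2s1)(<-[P:5](C)(C)C)<-[C-]#[O+]`. What happens here is a hydride shift from cobalt to the end carbon of a bound alkene. At the start Co3 bears trimethylphosphine and two carbon monoxide ligands.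

The forecaster saw the drawing, the kind of step, the method and a note on the starting form, and no number. The forecaster judged the metal electron-rich, and it reasoned that the strongly donating phosphine opposite H3 loosened that hydride and left it mobile. It expected the alkene, out of line with Co3-H3, to need a turn about its axis to the metal, and it judged that this turn, with a reshuffling of the ligands, supplied much of the barrier. It reasoned that the electron-poor fused rings on C2 held the alkene more firmly, which made the turn a little costlier, yet helped new metal-carbon bonding at C2 and left C4 open to H3. It dismissed the remote chain with its ketone and benzimidazole as a minor matter. It expected a small barrier for a compact insertion on a first-row hydride, though above that of a pre-aligned alkene. It also reasoned that a step about level or mildly downhill, perhaps ending in an agostic contact, pointed to an early saddle point, with Co3-H3 stretched only a little and C4-H3 still long.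

The neural network potential OrbMol v2 provided both geometries and energies; OrbMol v2 was fitted to ωB97M-V/def2-TZVPD, and a small network trained at this level on similar steps corrected energies and geometries alike. The complex was computed as a singlet at all three points. Values are gas-phase electronic energy, counted from the starting form. The answer to the student is a climb of 6.3 kcal/mol to the saddle point. One starting conformer underlies the barrier. On the barrier the forecaster named 10.0 kcal/mol, which is 3.7 kcal/mol too high. The end minus the start comes to -0.1 kcal/mol, and the two count as level. Electronic energies contain no zero-point energy, while a hydrogen moves in this step.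

Now for the geometry. At the start the alkene lies across the line from Co3 to H3, so its turn is part of the climb. On Co3, P5 starts opposite H3, and at the end it still stands opposite H3. C4-H3 forms while Co3-H3 and Co3-C4 turn into an agostic contact. Follow the hydrogen first. Co3-H3 is 1.46 Å at the start, 1.47 Å in the transition state and 1.65 Å at the end. For Co3-H3 in the transition state the guess came to 1.55 Å, 0.08 Å too long. Next comes the carbon that receives it. C4-H3 is 1.93 Å at the saddle and 1.20 Å at the end. On C4-H3 in the transition state the forecaster offered 1.70 Å, which is 0.23 Å too short. The rest of the core moves along with these atoms. Co3-C4 moves from 2.03 Å through 2.10 Å at the saddle to 2.14 Å, and Co3-C2 is 2.11 Å at the saddle and 1.98 Å at the end. C2-C4 measures 1.39 Å at the saddle point, against 1.41 Å at the start and 1.48 Å at the end. Co3-P5 passes from 2.23 Å through 2.20 Å in the transition structure to 2.15 Å. The angle Co3-H3-C4 measures 75° in the transition state. At the end H3 and C4 are held by Co3 in an agostic contact, which the drawing does not show.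

One arrangement of the ligands was computed. No other reactive group of the molecule was examined. The earlier and later steps of the cycle were not calculated. The drawing fixed which carbon ends on cobalt, and the calculation did not choose it.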